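`COc1co[c:7]([N:5]=[N+:6]=[N-:8])[n:9]1`

Look at the ring carbon C7 in this starting material. It carries the azide group and sits between the ring oxygen and the ring nitrogen N9. On the other side of N9 stands the carbon with the methoxy group, and the remaining ring carbon carries a hydrogen and sits beside the ring oxygen. N9 itself bears no group: as drawn it has its two ring bonds and nothing else. Written out with atom labels, the step is `COc1co[c:7]([N:5]=[N+:6]=[N-:8])[n:9]1>>COc1co[c:7]2[n:5][n:6][n:8][n:9]12`.

The azide chain runs from C7 through N5 and N6 to the end nitrogen N8. It is drawn with a formal plus on N6 and a formal minus on N8. Walk round from N9 through C7, N5 and N6 to N8 and you have counted five atoms, so joining the two ends closes a ring of five. That is what the product `COc1co[c:7]2[n:5][n:6][n:8][n:9]12` has: a new five-membered ring of one carbon and four nitrogens, fused to the five-membered ring of the starting material `COc1co[c:7]([N:5]=[N+:6]=[N-:8])[n:9]1`. The two rings share C7-N9. N9-N8 is the one new bond, and no atom comes or goes, so starting material and product are isomers. N9 ends up bonded to C7, to N8 and to the methoxy-bearing carbon, and the product as drawn carries no formal charges. The bonds to the methoxy group and to the ring hydrogen stay as drawn. This is a ring closure inside one molecule, with no second reagent. How high is the pass between the open azide and the closed ring?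

No structure was relaxed in a solvent: each number there rests on single points at the gas-phase geometries and is set against the gas phase; energies are electronic, at B3LYP-D3(BJ)/def2-SVP, the barrier counted from the minimum at the reactant end of the path; 0.5 kcal/mol or less counts as about the same. For this ring closure the calculation gives a barrier of 31.2 kcal/mol in the gas phase. The conductor-like model lowers the barrier by 0.9 kcal/mol in acetonitrile and lowers it by 0.5 kcal/mol in toluene: the second counts as about the same as in the gas phase. SMD lowers the barrier by 2.0 kcal/mol in acetonitrile and lowers it by 1.4 kcal/mol in toluene. The two continuum models part most for acetonitrile: SMD gives a barrier 1.1 kcal/mol lower than the conductor-like model. The charges are IAO charges. The labelled atoms are the ring carbon C7, the ring nitrogen N9 and the three azide nitrogens N5, N6 and N8: at them N9-N8 forms, C7-N5 gains double-bond character, and N6-N8 and C7-N9 give up part of theirs. The labelled atoms bear 0.40 e less charge, whatever its sign, at the transition state than at the reactant end of the path. Take 100 steps computed alike whose labelled atoms bear over 0.10 e less charge, signs aside, at the transition state: acetonitrile in the conductor-like model lowers the barrier in 31 of them, leaves it about the same in 36 and raises it in 33; this step is among the 31 with the lower barrier; in SMD acetonitrile lowers this step's barrier.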